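`CCOC(=O)[C:1]1=[C:9](C)[CH2:2][N:5]=[N:7][CH2:8]1>>CCOC(=O)[C:1]([C:9](C)=[CH2:2])=[CH2:8].[N:5]#[N:7]`

`CC(=O)OC[C:1]1=[C:9](C)[CH2:2][N:5]=[N:7][CH2:8]1>>CC(=O)OC[C:1]([C:9](C)=[CH2:2])=[CH2:8].[N:5]#[N:7]`

Taken from left to right as drawn, each of the two reactions is a retro-Diels-Alder loss of dinitrogen from a 3,6-dihydropyridazine to a diene.

The single change between the two structures is the group on C1. In the ethoxycarbonyl member a carbonyl carbon is bonded directly to C1; in the acetoxymethyl member a methylene carbon is bonded to C1, and an oxygen links that methylene to an acetyl carbonyl. The left-hand side of each member is one molecule, a six-membered ring with two adjacent nitrogens in it. The right-hand side is two molecules: an open-chain diene and dinitrogen. Bond changes are the same for both members. C2-N5 and C8-N7 break, so the two nitrogens end up as a molecule of their own. C1-C8 and C2-C9, single bonds on the left, are double bonds on the right; C9-C1, a double bond on the left, is a single bond on the right; N7-N5, a double bond on the left, is a triple bond on the right. The group sits on C1 on each side, so it is on an atom whose bonds change. On the left C1 is a ring carbon joined to C8, one of the two carbons that carry nitrogen. On the right C1 is an inner carbon of the diene, and C8 is a methylene end.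

The four numbers rest on the structures optimised at B3LYP-D3(BJ)/def2-SVP, on which the harmonic frequencies are computed at the same level; a difference of 1.0 kcal/mol or less is too close to call; above that, the lower reaction energy is the more negative or less positive one; only the kind of energy changes; level and medium stay B3LYP-D3(BJ)/def2-SVP and the gas phase; either member's reaction energy is a difference between the separate, relaxed molecules of the two sides: right-hand side less left-hand side; free energy is meant at 298.15 K, with each molecule as an ideal gas at 1 atm; where one molecule becomes two, vibration is traded for the free motion of a further molecule, and the entropy so gained puts the reaction energy in free energy below the electronic one. Taken in electronic energy, the reaction energy is -25.8 kcal/mol in the ethoxycarbonyl member's case and -28.7 kcal/mol in the acetoxymethyl member's; the difference comes to 2.9 kcal/mol, and the lower value belongs to the acetoxymethyl member. The ethoxycarbonyl member's reaction energy in free energy amounts to -40.3 kcal/mol, the acetoxymethyl member's to -43.1 kcal/mol; the acetoxymethyl member's reaction energy is the lower of the two, by 2.8 kcal/mol. The difference, the acetoxymethyl member's reaction energy less the ethoxycarbonyl member's, is itself a reaction energy: that of a formal exchange, the acetoxymethyl member's reaction run forwards and the ethoxycarbonyl member's run backwards. As the kind of energy changes, the ethoxycarbonyl member's reaction energy shifts by -14.5 kcal/mol, the acetoxymethyl member's by -14.4 kcal/mol; the difference between the two changes by 0.1 kcal/mol, from -2.9 kcal/mol to -2.8 kcal/mol. The count for this class covers 315 pairs built from 253 reactions: 0.4 kcal/mol is the median size of a difference's change, 14.8 kcal/mol that of a reaction energy's shift; in eight pairs out of ten the change is 0.8 kcal/mol or less; a lower member is named in electronic energy in 240 pairs; in free energy that member stays lower in 216, gives way in none, and the call is too close in 24; this pair is one of the pairs counted for the class. If a pair is a new one of this class, take the difference in free energy to be its value in electronic energy: within 0.8 kcal/mol of that value eight times out of ten; the lower member stays the lower in 216 of 240 pairs that can be ranked; for a single reaction energy the median shift is 14.8 kcal/mol: at least twice a difference's 0.4 kcal/mol; whether the harmonic treatment is right in itself, these counts do not say. This pair: a change of 0.1 kcal/mol in the difference, within the 0.8 kcal/mol that covers eight pairs in ten; in electronic energy as in free energy, the lower reaction energy belongs to the acetoxymethyl member.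

How often such an estimate holds was counted on some computed cases of the class; for further cases it may hold less often.

On the same geometries the more reliable ωB97M-V/def2-TZVP gives electronic reaction energies of -31.8 kcal/mol for the ethoxycarbonyl member and -34.5 kcal/mol for the acetoxymethyl member.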